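The forecaster thought of the ring before anything else on seeing this reaction: `C[c:6]1[cH:7][cH:1]c(=O)o[cH:4]1.FC(F)[C:2]#[CH:3]>>C[C:6]1=[CH:7][C@H:1]2C(=O)O[C@@H:4]1[CH:3]=[C:2]2C(F)F`. As drawn, from left to right, this step is a Diels-Alder reaction of a 2-pyrone with an alkyne. Partner A is `C[c:6]1[cH:7][cH:1]c(=O)o[cH:4]1`, which bears C1, C4, C6 and C7, and partner B is `[CH:3]#[C:2]C(F)F`, which bears C2 and C3.

What must change? The ring of partner A holds six atoms: C1, C7, C6, C4, the ring oxygen and the carbonyl carbon. A methyl group stands on C6, and C4 sits next to the ring oxygen. In partner B the difluoromethyl group stands on C2, while C3 carries a hydrogen. C1-C2 and C4-C3 form in the same step, and the ester group ends up as a bridge across the new ring. The product shows a double bond between C6 and C7 and another between C2 and C3.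

How high would the barrier be? The forecaster reasoned that the ring bonds of partner A were partly delocalized with the ester group. It expected some of that stabilisation to be given up at the transition state. The forecaster judged that this would raise the barrier above that of an open diene. It also reasoned that a terminal alkyne with a single modest acceptor group should be a sluggish partner.

How long would the two forming bonds be? The forecaster mistook C4 for the more electron-rich end of the ring, though in this pyrone that end is C1. It expected C4-C3 to be the shorter bond at the transition state. It also expected C1-C2 to be the longer one, since C2 carries the difluoromethyl group.

Where on the path would the transition state stand? The forecaster concluded from its barrier and its reaction energy that the saddle point should lie midway between the two ends.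

What shape does the path have? The path runs in one stage.

Which frontier orbitals face each other most closely across the two partners? The gap from the HOMO of partner A to the LUMO of partner B at B3LYP-D3(BJ)/def2-SVP, 6.4 eV, is smaller than the gap from the HOMO of partner B to the LUMO of partner A at B3LYP-D3(BJ)/def2-SVP, 6.7 eV.

What does the step cost and release? Unless something else is named, an energy here is an electronic energy at M06-2X/def2-TZVP on geometries from B3LYP-D3(BJ)/def2-SVP in the gas phase, and a barrier is counted from the separated molecules. Between the two ends of the step the calculation places a reaction energy of -41.5 kcal/mol in electronic energy between the separate, relaxed molecules of the two sides at M06-2X/def2-TZVP//B3LYP-D3(BJ)/def2-SVP in the gas phase. The climb to the saddle point can be split into the bending of each partner and the attraction between them. The 18.5 kcal/mol of electronic energy to distort partner A, the 13.2 kcal/mol of electronic energy to distort partner B and the electronic interaction energy of -16.2 kcal/mol between them add up to the barrier of 15.5 kcal/mol in electronic energy above the separated molecules at B3LYP-D3(BJ)/def2-SVP in the gas phase. For the reference energies, the calculation gives a 19.9 kcal/mol barrier in electronic energy above the separated molecules at M06-2X/def2-TZVP//B3LYP-D3(BJ)/def2-SVP in the gas phase. The blind forecast of 25.5 kcal/mol for the barrier in electronic energy above the separated molecules at M06-2X/def2-TZVP//B3LYP-D3(BJ)/def2-SVP in the gas phase lies 5.6 kcal/mol over the calculated value.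

How long are the forming bonds at the saddle point? The optimised structure has C1-C2 measuring 2.32 Å at the transition state. The forecast of 2.32 Å for C1-C2 is exactly the calculated value and counts as a hit. The other forming bond appears with C4-C3 measuring 2.16 Å. The forecast of 2.18 Å for C4-C3 is 0.02 Å longer than the calculated value and counts as a hit. In the finished product the calculation has C1-C2 measuring 1.52 Å at the product end of the path and C4-C3 measuring 1.52 Å.

How far have the bonds come at the saddle point? Bond orders are Wiberg bond orders in the IAO basis and charges are IAO charges, at B3LYP-D3(BJ)/def2-SVP. The structure carries a C1-C2 bond order of 0.27 at the transition state and a C4-C3 bond order of 0.36. Around them stand a C7-C6 bond order of 1.41, a C1-C7 bond order of 1.43 and a C2-C3 bond order of 2.46. C1-C2 has covered 28% of the way to its product bond order. C4-C3 has covered 36% of the way to its product bond order. On average the two forming bonds stand at 32% of their change in bond order. The blind forecast that the transition state would be central does not hold: the saddle point is early.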